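Which bonds have to be made and broken in `C[N+:6](C)([C@H:2](C=O)[CH3:4])[O-:9]>>O=C[CH:2]=[CH2:4].C[N:6](C)[OH:9]`?

H4-O9 has to be made, and H4-C4 and C2-N6 have to be broken: one bond forms, two bonds break, and C4-C2 rises to a double bond. As drawn, from left to right, this step is a Cope elimination.

Take the reactant on its own, `C[N+:6](C)([C@H:2](C=O)[CH3:4])[O-:9]`, an amine oxide. The nitrogen N6 carries two methyl groups, the oxygen O9 and the carbon C2, and it bears a formal positive charge. O9 is bound to N6 alone and bears a formal negative charge, so the molecule is neutral overall, with its two formal charges on neighbouring atoms. C2 is a stereocentre with four different substituents: N6, C4, one hydrogen and a formyl group. C4 is a methyl carbon, and H4 is one of its three hydrogens. The chain from H4 to O9 therefore runs through C4, C2 and N6, and the atoms at its two ends are the pair that becomes bonded.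

The step gives two molecules. The aldehyde `O=C[CH:2]=[CH2:4]` holds the new double bond C4-C2, and C2 now bears the formyl group, one hydrogen and C4, which makes it a stereocentre no more. The hydroxylamine `C[N:6](C)[OH:9]` holds the new bond H4-O9, so O9 is now a hydroxyl oxygen on N6. N6 bears its two methyl groups and O9, and both atoms are formally neutral.

The geometries come from B3LYP-D3(BJ)/def2-SVP; the barriers, electronic energies in the gas phase, count from the reactant at its lowest located minimum. At B3LYP-D3(BJ)/def2-SVP this step's barrier is 11.3 kcal/mol, at ωB97M-V/def2-TZVP 24.1 kcal/mol: a move by +12.8 kcal/mol. That move has a median of +9.1 kcal/mol in its class (58 steps computed alike) and runs from +4.8 kcal/mol to +12.4 kcal/mol in eight of ten: this step lies over the upper end of that span. What to allow for on a next step of this class computed alike: 4.3 kcal/mol around the barrier at B3LYP-D3(BJ)/def2-SVP with the class's median added, as in eight of ten or more of these steps. On this step itself 11.3 kcal/mol with the median added gives 20.4 kcal/mol, 3.7 kcal/mol from the 24.1 kcal/mol at ωB97M-V/def2-TZVP: within that allowance; the allowance is the longer of the span's two sides, so a step beyond the span's nearer end can still lie within the allowance; with nothing added the two barriers lie 12.8 kcal/mol apart; this step is itself among the 58 steps counted.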